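As drawn, the reaction is `CC[C:9]([CH:2]=[CH2:7])=[CH2:4].CC(=O)/[CH:6]=[CH:5]/Cl>>CC[C:9]1=[CH:2][CH2:7][C@@H:5](Cl)[C@H:6](C(C)=O)[CH2:4]1`. An ethyl group sits on C9, which is double-bonded to the methylene carbon C4 and joined to C2, and C2 in turn is double-bonded to the methylene carbon C7. On the other partner, C6 carries the acetyl group and C5 carries the chlorine. The step drawn here, read from left to right, is a Diels-Alder reaction. Two bonds form, C7-C5 and C4-C6, and in the transition state the reacting atoms make a ring of six atoms, here on the exo path. C2-C9 rises to a double bond, while C7-C2, C9-C4 and C5-C6 each drop to a single bond.

The forecaster reasoned that the uncatalysed pairing of a simple alkyl diene with a singly activated alkene should set the height of the barrier. It expected the chlorine on C5 to lower the climb slightly by making the alkene poorer in electrons. The forecaster reasoned that turning two pi bonds into two sigma bonds should make the step strongly downhill. It expected the trans substituents on the new ring to add little to the cost.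

Before any height can be quoted, the terms of the count must be fixed. The setting, unless another is named: electronic energy, ωB97M-V/def2-TZVP//B3LYP-D3(BJ)/def2-SVP, the gas phase, with a barrier measured from the separated molecules. The calculation arrives at a barrier of 17.5 kcal/mol in electronic energy above the separated molecules at ωB97M-V/def2-TZVP//B3LYP-D3(BJ)/def2-SVP in the gas phase. The blind forecast of 20.5 kcal/mol for the barrier in electronic energy above the separated molecules at ωB97M-V/def2-TZVP//B3LYP-D3(BJ)/def2-SVP in the gas phase came out 3.0 kcal/mol too high.

The count may also start from the complex that the partners form, and it then yields a barrier of 20.8 kcal/mol in electronic energy above the complex of the two partners at ωB97M-V/def2-TZVP//B3LYP-D3(BJ)/def2-SVP in the gas phase. Counted from the complex of the two partners the barrier in electronic energy at B3LYP-D3(BJ)/def2-SVP in the gas phase is 5.4 kcal/mol higher than counted from the separated molecules. One caution: in a basis of this size each partner borrows the other's basis functions once the two are close, which lowers the complex and the transition state by a few kcal/mol against the separated molecules (basis-set superposition).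

The same structures can also be carried through other levels of theory. Level after level on the same structures (the saddle point and the minima on both sides, from B3LYP-D3(BJ)/def2-SVP), the barrier in electronic energy above the separated molecules in the gas phase reads 10.0 kcal/mol at B3LYP-D3(BJ)/def2-SVP, 13.4 kcal/mol at M06-2X/6-31G(d), 17.1 kcal/mol at M06-2X/def2-TZVP, 12.0 kcal/mol at PBE0-D3(BJ)/def2-TZVP and 17.5 kcal/mol at ωB97M-V/def2-TZVP. In electronic energy in the gas phase, the change from B3LYP-D3(BJ)/def2-SVP to M06-2X/6-31G(d)//B3LYP-D3(BJ)/def2-SVP raises the barrier, counted from the separated molecules, by 3.4 kcal/mol. In the same comparison, in electronic energy in the gas phase, the change from B3LYP-D3(BJ)/def2-SVP to M06-2X/def2-TZVP//B3LYP-D3(BJ)/def2-SVP raises the barrier, counted from the separated molecules, by 7.1 kcal/mol. Finally, in electronic energy in the gas phase, the change from B3LYP-D3(BJ)/def2-SVP to PBE0-D3(BJ)/def2-TZVP//B3LYP-D3(BJ)/def2-SVP raises the barrier, counted from the separated molecules, by 2.0 kcal/mol.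

The step ends at the ring `CCC1=CC[C@@H](Cl)[C@H](C(C)=O)C1`. The path has a reaction energy of -45.6 kcal/mol in electronic energy between the minima at the two ends of the path at ωB97M-V/def2-TZVP//B3LYP-D3(BJ)/def2-SVP in the gas phase. The geometry's own level gives a reaction energy of -42.5 kcal/mol in electronic energy between the minima at the two ends of the path at B3LYP-D3(BJ)/def2-SVP in the gas phase. The separate molecules show a reaction energy of -49.3 kcal/mol in electronic energy between the separate, relaxed molecules of the two sides at ωB97M-V/def2-TZVP//B3LYP-D3(BJ)/def2-SVP in the gas phase. The blind forecast of -39.5 kcal/mol for the reaction energy in electronic energy between the separate, relaxed molecules of the two sides at ωB97M-V/def2-TZVP//B3LYP-D3(BJ)/def2-SVP in the gas phase came out 9.8 kcal/mol too high.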